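`C[C@H:6](C(F)(F)F)[CH2:8][O:5][CH:2]=[O:9]>>C[C:6](C(F)(F)F)=[CH2:8].[O:5]=[CH:2][OH:9]`

`COC[C@@H:6](C)[CH2:8][O:5][CH:2]=[O:9]>>COC[C:6](C)=[CH2:8].[O:5]=[CH:2][OH:9]`

As drawn, from left to right, either reaction is an ester pyrolysis (syn elimination of an acid from a carboxylic or carbonic ester).

One group is swapped between the two structures: the trifluoromethyl member has a trifluoromethyl group on C6, and the methoxymethyl member has a methoxymethyl group there. The rest of the drawing is shared. Each molecule is a formate ester of a branched primary alcohol. The methylene carbon C8 is bound through O5 to the formyl carbon C2, which carries the carbonyl oxygen O9. Next to C8 stands the branching carbon C6, which holds H6, a methyl group and the varied group.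

In both reactions, the carbonyl oxygen O9 takes H6 from C6: the H6-O9 bond forms, the H6-C6 bond breaks, and the C8-O5 bond breaks. C6-C8 rises to a double bond, O5-C2 rises to a double bond, and C2-O9 drops to a single bond. The reacting atoms H6, C6, C8, O5, C2 and O9 form a ring of six atoms at the transition state. The varied group sits directly on C6, an atom that gives up its bond to H6 and takes part in the new double bond. The group itself stands outside that ring. Both members give formic acid and an alkene with a methylene end at C8; C6 of that alkene carries the methyl group and the varied group.

The barriers are given in electronic energy, all of them at B3LYP-D3(BJ)/def2-SVP; no structure is optimised anew in the solvent model: the geometries are the gas-phase ones; either member's barrier starts from the reactant at its lowest located minimum; gaps of 1.0 kcal/mol or less are left uncalled.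

The barriers in the gas phase are 48.5 kcal/mol for the trifluoromethyl member and 50.4 kcal/mol for the methoxymethyl member: the two lie 1.9 kcal/mol apart, and the trifluoromethyl member has the lower barrier.

The trifluoromethyl member comes to a barrier of 48.4 kcal/mol in a conductor-like polarizable continuum model of toluene, the methoxymethyl member to one of 49.5 kcal/mol: the two lie 1.1 kcal/mol apart, and the trifluoromethyl member has the lower barrier.

From the gas phase to the conductor-like model of toluene the trifluoromethyl member's barrier moves by -0.1 kcal/mol and the methoxymethyl member's by -0.9 kcal/mol; the gap, the methoxymethyl member's barrier less the trifluoromethyl member's, goes from +1.9 kcal/mol to +1.1 kcal/mol: a move of 0.8 kcal/mol.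

Among 195 counted pairs that 216 reactions of the class form, barriers move by 0.4 kcal/mol in the median, gaps by 0.4 kcal/mol, each taken without its sign; in eight of ten pairs the gap moves by 0.8 kcal/mol at most; counted over the 136 pairs whose gap is called in the gas phase: the same order in the conductor-like model of toluene in 130, the other order in none, too close to call in 6; the count takes in this pair too.

For a further pair of this class, the estimate of the gap in the conductor-like model of toluene is the gap in the gas phase, to within 0.8 kcal/mol in eight cases of ten; the barriers themselves move no further in this class: 0.4 kcal/mol in the median against 0.4 kcal/mol; what is counted is what the change of medium does to a pair's gap, not the error of the continuum model.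

Here the gap moves by 0.8 kcal/mol, which is within the allowance of 0.8 kcal/mol; the trifluoromethyl member has the lower barrier in the gas phase and in the conductor-like model of toluene alike: the order holds.

How often such an estimate holds was counted on some computed cases of the class; for further cases it may hold less often.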